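`CC[C@@:7]1(c2cc(F)cc(F)c2)[CH2:8][C:1](=O)[O:2]1>>CC[C:7](c1cc(F)cc(F)c1)=[CH2:8].O=[C:1]=[O:2]`

`CC[C@:7]1(C(F)(F)F)[CH2:8][C:1](=O)[O:2]1>>CC[C:7](C(F)(F)F)=[CH2:8].O=[C:1]=[O:2]`

The two reactions drawn here belong to one class: read from left to right, each is a loss of carbon dioxide from a beta-lactone ([2+2] cycloreversion to an alkene).

The core stays the same in the 3,5-difluorophenyl member and the trifluoromethyl member: a four-membered ring of three carbons and one oxygen, with a carbonyl on one of the ring carbons. Going round the ring, C7 is bonded to C8, C8 is a methylene carbon bonded to C1, C1 is the carbonyl carbon, and O2 links C1 back to C7. In both members, C7 also carries an ethyl group.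

The bond changes are shared as well. Two ring bonds break, C8-C1 and C7-O2, and they stand opposite each other in the ring. No new bond joins atoms that were apart. C8-C7 rises to a double bond, and O2-C1 rises to a double bond.

One group differs, and it sits directly on C7, an atom whose bond to O2 breaks. In the 3,5-difluorophenyl member, C7 carries a benzene ring with two fluorine atoms, each meta to C7. In the trifluoromethyl member, C7 carries a carbon with three fluorine atoms on it. No bond inside either group changes.

Each member gives two products. One is carbon dioxide, built from C1, O2 and the carbonyl oxygen. The other is an alkene with a methylene end at C8, and C7 still holds the ethyl group and the group that differs.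

The kind of energy and the medium stay the same throughout: electronic energy, in the gas phase; the two barriers have the same kind of zero: the reactant at its lowest located minimum; each structure is the one optimised at B3LYP-D3(BJ)/def2-SVP, whatever the level of its energy; two barriers that lie 1.0 kcal/mol or less apart count as too close to call.

At B3LYP-D3(BJ)/def2-SVP, the 3,5-difluorophenyl member has a barrier of 34.0 kcal/mol and the trifluoromethyl member one of 39.3 kcal/mol; between the two lies a gap of 5.3 kcal/mol, the 3,5-difluorophenyl member being the lower.

At B3LYP-D3(BJ)/def2-TZVP the barrier is 30.1 kcal/mol for the 3,5-difluorophenyl member and 36.6 kcal/mol for the trifluoromethyl member; the gap is 6.5 kcal/mol, and the lower barrier is the 3,5-difluorophenyl member's.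

Going from B3LYP-D3(BJ)/def2-SVP to B3LYP-D3(BJ)/def2-TZVP, the barrier of the 3,5-difluorophenyl member moves by -3.9 kcal/mol, that of the trifluoromethyl member by -2.7 kcal/mol; the trifluoromethyl member's barrier less the 3,5-difluorophenyl member's makes a gap of +5.3 kcal/mol before the change and of +6.5 kcal/mol after, a move of 1.2 kcal/mol.

Across 196 counted pairs of 106 reactions in this class, barriers move by 3.4 kcal/mol in the median, gaps by 0.5 kcal/mol, each taken without its sign; in eight of ten pairs the gap moves by 1.0 kcal/mol at most; among the 151 pairs with a called gap at B3LYP-D3(BJ)/def2-SVP the order is the same at B3LYP-D3(BJ)/def2-TZVP for 140, the other way round for none and too close to call for 11; this pair is one of those counted.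

Where a further pair of the class comes in, the estimate of the gap at B3LYP-D3(BJ)/def2-TZVP is the gap at B3LYP-D3(BJ)/def2-SVP, to within 1.0 kcal/mol in eight cases of ten; a barrier by itself moves by 3.4 kcal/mol in the median, at least twice as far as a gap (0.5 kcal/mol); the 1.0 kcal/mol comes from the spread of the gaps' moves and says nothing of the error of either level.

Here the gap moves by 1.2 kcal/mol, which is beyond the allowance of 1.0 kcal/mol; and the order stands: the lower barrier is the 3,5-difluorophenyl member's at B3LYP-D3(BJ)/def2-SVP and at B3LYP-D3(BJ)/def2-TZVP.

How often such an estimate holds was counted on some computed cases of the class; for further cases it may hold less often.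

On the same geometries the more reliable ωB97M-V/def2-TZVP gives barriers of 40.2 kcal/mol for the 3,5-difluorophenyl member and 44.6 kcal/mol for the trifluoromethyl member.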